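Bonds to keep track of in `N/[C:7]([C:6](=O)O)=[CH:5]/[O:2]O>>O=[C:6](O)[O:2]O.N[C:7]#[CH:5]`: C6-O2, C6-C7, C5-O2 and C7-C5. The steps of one class all share one pattern of changing bonds between the same elements; in this step a carbon-oxygen bond forms, a carbon-carbon bond breaks, a carbon-oxygen bond breaks and a carbon-carbon double bond becomes a triple bond; the members are steps that start from one molecule, taken from a public data set and computed anew. The class takes in which changing bonds share an atom and leaves out all else in a structure; in size the members go up to 10 non-hydrogen atoms.

Notes to self, starting with the reactant. It is one open-chain molecule, drawn neutral with no formal charges, and its centre is the C7-C5 double bond. C7 carries an amino group and C6, the carbon of a carboxylic acid group. C5 carries one hydrogen and a hydroperoxy group, attached through O2. As drawn, C6 and O2 stand on the same side of C7-C5, with the amino nitrogen across from O2. Those two atoms are the ones that get joined: C6-O2 forms. C6-C7 breaks, which cuts the carboxylic acid carbon away from the alkene carbon, and C5-O2 breaks, which takes the hydroperoxy group off C5. C7-C5 rises to a triple bond. At the saddle point the reacting atoms C6, O2, C5 and C7 form a ring of four atoms. One molecule goes in and two come out. One is ethynamine, whose new triple bond has the amino group on C7 and the hydrogen on C5. In the other, C6 bears the hydroperoxy group through O2, where it used to bear C7.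

Geometries from B3LYP-D3(BJ)/def2-SVP; on them electronic energies in the gas phase, barriers from the minimum at the reactant end of the path. This step's barrier reads 83.0 kcal/mol at M06-2X/def2-TZVP and 80.7 kcal/mol at ωB97M-V/def2-TZVP, a move by -2.3 kcal/mol. In its class, 87 steps computed alike, the same change comes to -2.3 kcal/mol in the median and to between -3.5 kcal/mol and -1.5 kcal/mol in eight of ten: this step lies inside that span. The barrier at ωB97M-V/def2-TZVP of a next step computed alike is estimated by its barrier at M06-2X/def2-TZVP with the class's median added, give or take 1.2 kcal/mol: it held in eight of ten or more of these steps. With nothing added this step's barriers at M06-2X/def2-TZVP and at ωB97M-V/def2-TZVP lie 2.3 kcal/mol apart; adding the median gives 80.7 kcal/mol and leaves 0.0 kcal/mol: within the allowance. This step is itself among the 87 steps counted.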